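How high is the barrier of this step, when one saddle point can be quoted as so many different numbers?

Good question, and the answer starts from the drawing: `COC(=O)C[N:2]=[N+:9]=[N-:7].COC(=O)C[C:8]#[CH:3]>>COC(=O)C[n:2]1[n:9][n:7][c:8](CC(=O)OC)[cH:3]1`. In the azide, N2 carries a methylene group that bears an ester group, and N7 is the free end. In the alkyne, C3 carries a hydrogen, and C8 carries a methylene group that bears a second ester group. Two bonds form, N2-C3 and N7-C8. The product holds a five-membered ring of three nitrogens and two carbons.

The step drawn here, read from left to right, is a 1,3-dipolar cycloaddition of an azide to an alkyne.

The forecaster reasoned that each ester group would add only a mild inductive pull, since neither would be conjugated with the reacting atoms. The forecaster pictured the azide and the alkyne termini bending before the new bonds could form. It judged the pair sluggish for that reason. The forecaster reasoned that trading a pi bond of the alkyne and one of the azide for the two new bonds would release energy.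

Now for numbers, and here is the convention: unless the sentence names something else, read every energy as electronic energy at ωB97M-V/def2-TZVP on geometries from B3LYP-D3(BJ)/def2-SVP in the gas phase and every barrier as measured from the separated molecules. The calculation arrives at a barrier of 19.4 kcal/mol at ωB97M-V/def2-TZVP//B3LYP-D3(BJ)/def2-SVP in the gas phase, in electronic energy, above the separated molecules. The blind forecast of 25.0 kcal/mol for the barrier in electronic energy above the separated molecules at ωB97M-V/def2-TZVP//B3LYP-D3(BJ)/def2-SVP in the gas phase turned out 5.6 kcal/mol too high.

From this bare electronic energy, we can walk through the other kinds of energy. Zero-point energy comes next, with a barrier of 20.1 kcal/mol at ωB97M-V/def2-TZVP//B3LYP-D3(BJ)/def2-SVP in the gas phase, in electronic energy with zero-point energy, above the separated molecules. Enthalpy then shows a barrier of 19.8 kcal/mol at ωB97M-V/def2-TZVP//B3LYP-D3(BJ)/def2-SVP in the gas phase, in enthalpy, above the separated molecules.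

The free energy of activation is the free-energy difference between the saddle point and the separated reactants, at a stated temperature and standard state.

In the harmonic treatment, the saddle point stands at a barrier of 31.2 kcal/mol at ωB97M-V/def2-TZVP//B3LYP-D3(BJ)/def2-SVP in the gas phase, in free energy (harmonic, 1 atm), above the separated molecules. At B3LYP-D3(BJ)/def2-SVP in the gas phase, free energy (harmonic, 1 atm) in place of electronic energy raises the barrier, counted from the separated molecules, by 11.8 kcal/mol. The low modes can be handled differently, and that version yields a barrier of 33.0 kcal/mol at ωB97M-V/def2-TZVP//B3LYP-D3(BJ)/def2-SVP in the gas phase, in free energy (low modes after Grimme, 1 atm), above the separated molecules. The standard state is the last choice. The harmonic treatment now yields a barrier of 29.3 kcal/mol at ωB97M-V/def2-TZVP//B3LYP-D3(BJ)/def2-SVP in the gas phase, in free energy (harmonic, 1 M), above the separated molecules, and the low-mode treatment yields a barrier of 31.1 kcal/mol at ωB97M-V/def2-TZVP//B3LYP-D3(BJ)/def2-SVP in the gas phase, in free energy (low modes after Grimme, 1 M), above the separated molecules.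

Now keep the structures and swap the level. One set of structures, the saddle point and the minima on both sides as optimised at B3LYP-D3(BJ)/def2-SVP, gives a barrier in electronic energy above the separated molecules in the gas phase of 14.0 kcal/mol at B3LYP-D3(BJ)/def2-SVP, 12.9 kcal/mol at B3LYP-D3(BJ)/6-31G(d), 19.5 kcal/mol at ωB97X-D/6-311+G(d,p) and 19.4 kcal/mol at ωB97M-V/def2-TZVP. Set against B3LYP-D3(BJ)/def2-SVP, ωB97X-D/6-311+G(d,p)//B3LYP-D3(BJ)/def2-SVP raises the barrier, counted from the separated molecules, by 5.5 kcal/mol; both barriers are in electronic energy in the gas phase.

Last, consider where the step leads. The path ends with a reaction energy of -70.0 kcal/mol at ωB97M-V/def2-TZVP//B3LYP-D3(BJ)/def2-SVP in the gas phase, in electronic energy, between the minima at the two ends of the path. The optimisation itself yields a reaction energy of -67.0 kcal/mol at B3LYP-D3(BJ)/def2-SVP in the gas phase, in electronic energy, between the minima at the two ends of the path. The two sides show a reaction energy of -77.4 kcal/mol at ωB97M-V/def2-TZVP//B3LYP-D3(BJ)/def2-SVP in the gas phase, in electronic energy, between the separate, relaxed molecules of the two sides. The blind forecast of -63.0 kcal/mol for the reaction energy in electronic energy between the separate, relaxed molecules of the two sides at ωB97M-V/def2-TZVP//B3LYP-D3(BJ)/def2-SVP in the gas phase turned out 14.4 kcal/mol too high.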